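Which bonds have to be made and which broken, from atom label to atom label, in `C[c:8]1[cH:1][cH:2]c(=O)o[cH:6]1.COB(OC)[C:3]#[CH:4]>>COB(OC)[C:3]1=[CH:4][C@H:2]2C(=O)O[C@@H:6]1[C:8](C)=[CH:1]2`?

The step drawn here, read from left to right, is a Diels-Alder reaction of a 2-pyrone with an alkyne.

On the left you have two molecules. The pyrone is a six-membered ring of five carbons and one oxygen, with a carbonyl group on a ring carbon beside that oxygen. C8 carries a methyl group. C6 lies between the ring oxygen and C8, C1 lies between C8 and C2, and C2 is bonded to the carbonyl carbon. And the alkyne? C3 carries a boron atom with two methoxy groups, and C4 carries a hydrogen.

What is new on the right? C6-C3 forms, joining the boron-bearing carbon to the ring carbon beside the oxygen, and C2-C4 forms, joining the alkyne carbon with the hydrogen to the ring carbon beside the carbonyl carbon. Is any bond gone outright? You see none: the two molecules become one product, with every atom kept.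

Written with alternating bonds, the pyrone has double bonds at C2-C1 and C8-C6 and a single bond at C1-C8. C2-C1 drops to a single bond, C8-C6 drops to a single bond, and C1-C8 rises to a double bond. C4-C3, a triple bond in the alkyne, is a double bond in the product.

In the product, C2 and C6 are bridgeheads, each with one hydrogen and each drawn as a stereocentre. Three bridges link them: C4 and C3, C1 and C8, and the carbonyl carbon with the ring oxygen.

The geometries come from B3LYP-D3(BJ)/def2-SVP and stay the same at both levels; by reaction energy is meant the difference between the separate, relaxed molecules of the two sides; all energies are electronic energies in the gas phase.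

From M06-2X/def2-TZVP to ωB97M-V/def2-TZVP this step's reaction energy goes from -32.8 kcal/mol to -37.0 kcal/mol: the reaction energy shifts by -4.2 kcal/mol.

Within the class, over 389 counted steps, the shift has a median of -4.9 kcal/mol, eight of ten from -5.9 kcal/mol to -4.3 kcal/mol; among those counted, this step lies over that span.

For a further step in this class, take 4.9 kcal/mol off the value at M06-2X/def2-TZVP, and the result estimates its reaction energy at ωB97M-V/def2-TZVP, give or take 1.0 kcal/mol (how far the span above reaches from its median); what the margin covers is the shift's spread among the counted steps, not the error of either level.

On this step: -32.8 kcal/mol less 4.9 kcal/mol gives -37.7 kcal/mol, where ωB97M-V/def2-TZVP gives -37.0 kcal/mol; the difference, 0.7 kcal/mol, is inside the margin; a step beyond the span's end nearer the median can still lie inside the margin, which is the span's longer side.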